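Read from the drawn structures, the diene `[CH2:9]=[CH:5][C:3](=[CH2:8])Br` carries a bromine on C3, an inner carbon of its four-carbon chain, while both chain ends, C8 and C9, are unsubstituted methylene groups. In the partner `O=C1[CH:6]=[CH:4]C(=O)N1`, the alkene carbons C4 and C6 belong to a five-membered imide ring, and each has a carbonyl group as its neighbour. Two bonds form, C9-C6 and C8-C4. C5-C3 rises to a double bond; C9-C5, C3-C8 and C6-C4 each drop to a single bond. The reacting atoms form a ring of six at the exo transition state, and the product is `O=C1NC(=O)[C@@H]2CC(Br)=CC[C@H]12`.

The forecaster reasoned that the two carbonyl groups would pull electron density from the alkene and make the pairing fast. It thought that bromine at an inner position would change the barrier only slightly. The forecaster assumed that bringing the diene into the arrangement needed for ring closure would cost a little. For the reaction energy, the forecaster argued that trading two pi bonds for two sigma bonds should be strongly favourable, and that ring fusion and lost diene conjugation would temper this.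

A convention comes before any energy: energies are given in electronic energy at ωB97M-V/def2-TZVP//B3LYP-D3(BJ)/def2-SVP in the gas phase, unless something else is named, and a barrier is counted from the separated molecules. For this saddle point the calculation finds a barrier in electronic energy above the separated molecules at ωB97M-V/def2-TZVP//B3LYP-D3(BJ)/def2-SVP in the gas phase that comes to 15.0 kcal/mol. On the height of the saddle point, the blind forecast of 18.0 kcal/mol for the barrier in electronic energy above the separated molecules at ωB97M-V/def2-TZVP//B3LYP-D3(BJ)/def2-SVP in the gas phase came out 3.0 kcal/mol too high. The blind forecast of -40.0 kcal/mol for the reaction energy in electronic energy between the separate, relaxed molecules of the two sides at ωB97M-V/def2-TZVP//B3LYP-D3(BJ)/def2-SVP in the gas phase came out 8.7 kcal/mol too high.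

The kinds of energy come next. Going from electronic energy to electronic energy with zero-point energy at B3LYP-D3(BJ)/def2-SVP in the gas phase raises the barrier, counted from the separated molecules, by 1.6 kcal/mol. The enthalpy of activation is the difference in enthalpy between the transition state and the reactants, that is, the electronic difference with zero-point and thermal terms added. For this step, going from electronic energy to enthalpy at B3LYP-D3(BJ)/def2-SVP in the gas phase moves the barrier, counted from the separated molecules, by 1.0 kcal/mol, which counts as about the same. With the free energy one obtains a barrier in free energy (harmonic, 1 atm) above the separated molecules at ωB97M-V/def2-TZVP//B3LYP-D3(BJ)/def2-SVP in the gas phase that comes to 29.2 kcal/mol. Treating the low modes after Grimme leads to a barrier in free energy (low modes after Grimme, 1 atm) above the separated molecules at ωB97M-V/def2-TZVP//B3LYP-D3(BJ)/def2-SVP in the gas phase that comes to 29.9 kcal/mol. Changing the standard state of the harmonic value yields a barrier in free energy (harmonic, 1 M) above the separated molecules at ωB97M-V/def2-TZVP//B3LYP-D3(BJ)/def2-SVP in the gas phase that comes to 27.3 kcal/mol.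

Last, the same geometries at other levels of theory: the barrier in electronic energy above the separated molecules in the gas phase, always with the saddle point and the minima on both sides as optimised at B3LYP-D3(BJ)/def2-SVP, comes to 8.5 kcal/mol at B3LYP-D3(BJ)/def2-SVP, 7.8 kcal/mol at B3LYP-D3(BJ)/6-31G(d), 11.1 kcal/mol at M06-2X/6-31G(d), 12.5 kcal/mol at ωB97X-D/def2-SVP and 15.0 kcal/mol at ωB97M-V/def2-TZVP. Among the shifts, set against B3LYP-D3(BJ)/def2-SVP, B3LYP-D3(BJ)/6-31G(d)//B3LYP-D3(BJ)/def2-SVP moves the barrier, counted from the separated molecules, by 0.7 kcal/mol, which counts as about the same, both in electronic energy in the gas phase. Further, set against B3LYP-D3(BJ)/def2-SVP, M06-2X/6-31G(d)//B3LYP-D3(BJ)/def2-SVP raises the barrier, counted from the separated molecules, by 2.6 kcal/mol, both in electronic energy in the gas phase. Finally, set against B3LYP-D3(BJ)/def2-SVP, ωB97X-D/def2-SVP//B3LYP-D3(BJ)/def2-SVP raises the barrier, counted from the separated molecules, by 4.0 kcal/mol, both in electronic energy in the gas phase.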